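Which bonds have to be made and broken in `C/[CH:4]=[CH:7]/[CH:1]=[CH:9]/Cl.C[CH:6]=[O:2]>>C[C@@H:4]1[CH:7]=[CH:1][C@H:9](Cl)[O:2][C@@H:6]1C`?

The step drawn here, read from left to right, is a hetero-Diels-Alder reaction of a diene with a heterodienophile.

Two bonds have to be made: C4-C6 forms between one end of the diene and the aldehyde carbon, and C9-O2 forms between the other end of the diene and the carbonyl oxygen. On the left, C4-C7, C1-C9 and C6-O2 are drawn double, and on the right each has dropped to a single bond. C7-C1, drawn single in the diene, rises to a double bond. The diene is an open chain running from C4 through C7 and C1 to C9, with both of its double bonds drawn trans. The heterodienophile is acetaldehyde. The right side holds one molecule, a six-membered ring of five carbons and one oxygen. C4 carries a methyl group, C9 a chlorine and C6 a methyl group, and the product is drawn with a defined stereocentre at each of these three carbons.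

Everything here is at B3LYP-D3(BJ)/def2-SVP in the gas phase, the geometries and harmonic frequencies too; the class is one in which two molecules become one; a reaction energy here is the product side's energy less the reactant side's, taken between the separate, relaxed molecules of the two sides. The correction of this step is +6.2 kcal/mol: its reaction energy is -27.2 kcal/mol in electronic energy and -21.0 kcal/mol with zero-point energy. The correction is a change in zero-point energy, the energy that every vibration keeps even at absolute zero: one molecule made from two has more vibrations than the two had together. Taking every class together, over 22,029 computed steps in which two molecules become one, none larger than 28 non-hydrogen atoms, around a median of +4.5 kcal/mol, four in five of the corrections lie from +3.4 kcal/mol to +5.6 kcal/mol; for a similar step of a class not counted here: add 4.5 kcal/mol to its electronic reaction energy; margin 1.1 kcal/mol. That margin comes from the classes counted, most of them cycloadditions, and holds less often outside them. In this one class 648 steps are counted: median correction +5.0 kcal/mol, four fifths of them between +3.4 kcal/mol and +5.7 kcal/mol; this step's own correction lies over that range. With the class known, add 5.0 kcal/mol to a further step's electronic reaction energy to get the one with zero-point energy, with a margin of 1.6 kcal/mol, that range's farthest reach from its median; a margin here is on the correction alone, not on the reaction energy's own accuracy. On this step, by the count of molecules alone, -27.2 kcal/mol plus 4.5 kcal/mol gives -22.7 kcal/mol, 1.7 kcal/mol from the computed -21.0 kcal/mol: outside the count's margin of 1.1 kcal/mol. The class's rule yields -27.2 kcal/mol plus 5.0 kcal/mol, that is -22.2 kcal/mol, and leaves 1.2 kcal/mol to the computed -21.0 kcal/mol: inside the class's margin of 1.6 kcal/mol; here the class's rule comes nearer; a step beyond the end of the class's range that lies nearer the median can still lie inside the class's margin, which is that range's longer side.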